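`C/[CH:2]=[CH:1]/[N-:7][N+:9]#[C:3]C1OCCO1`

Take nothing here on trust, the drawing included. C3-C2 is the bond that has to be made in `C/[CH:2]=[CH:1]/[N-:7][N+:9]#[C:3]C1OCCO1>>C[C@@H:2]1[CH:1]=[N:7][N:9]=[C:3]1C1OCCO1`, and the drawing names none that has to be broken outright.

As drawn, from left to right, this step is a 1,5-electrocyclisation of an N-vinyl nitrile imine.

Now check each side atom by atom. On the left, N7 carries the negative formal charge and N9 the positive one. N9 is triply bonded to C3, and C3 bears the ring with two oxygen atoms. C2 carries the methyl group and is doubly bonded to C1, and C1 is joined to N7. Both sides hold the same atoms, and the ring with two oxygen atoms stays on C3 throughout the drawing.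

On the right, both formal charges are gone. The drawn product, `C[C@@H:2]1[CH:1]=[N:7][N:9]=[C:3]1C1OCCO1`, holds a new five-membered ring with two adjacent nitrogen atoms. Its members are C2, C1, N7, N9 and C3. C1-C2 drops to a single bond, and N7-C1 rises to a double bond. C3-N9 is drawn triple on the left and double on the right.

That much the drawing vouches for. The rest has to come from the calculation, and its terms need stating. For the bonds, the charges are IAO charges and the bond orders are of Wiberg's kind, in the IAO basis. For the energies, unless something else is named, barriers are counted from the minimum at the reactant end of the path and given in electronic energy, in the gas phase, at B3LYP-D3(BJ)/def2-SVP.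

Start with the pair that has to bond. How long is C3-C2 on the climb, and at what energy?

Once 25% of the stretch of the path in which the bonds change lies behind, the electronic energy at B3LYP-D3(BJ)/def2-SVP in the gas phase has come to 16.7 kcal/mol above the minimum at the reactant end of the path; C3-C2 measures 2.46 Å (bond order 0.27).

A sceptic wants the saddle point pinned down. Where does the transition state lie?

The transition state lies at 29% of the stretch of the path in which the bonds change.

And how high does it stand? The climb comes out as a barrier of 16.8 kcal/mol in electronic energy above the minimum at the reactant end of the path at B3LYP-D3(BJ)/def2-SVP in the gas phase. Beside it stands a barrier of 13.8 kcal/mol in electronic energy above the minimum at the reactant end of the path at ωB97M-V/def2-TZVP//B3LYP-D3(BJ)/def2-SVP in the gas phase.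

Position along the path is one measure, and the bonds give another. How far has the bond change come at that saddle point?

Judged by how far the bond change has come at the transition state, 25% (under 40% early, over 60% late), the transition state is early; the per cent of the stretch says where it lies on the way, which is another measure.

The path has a single stage.

Return to the new bond itself. Where does C3-C2 pass the middle of its own change?

C3-C2 has made half of its change by 48% of the stretch of the path in which the bonds change.

What do C3-C2 and the energy show at the next point worth checking?

Once 50% of the stretch of the path in which the bonds change lies behind, the electronic energy at B3LYP-D3(BJ)/def2-SVP in the gas phase has come to 13.1 kcal/mol above the minimum at the reactant end of the path; C3-C2 measures 2.17 Å (bond order 0.56).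

The path goes on beyond the point at 50% of that stretch: the energy there is still 49.3 kcal/mol above the minimum at the product end of the path.

The calculation finds a reaction energy that comes to -36.2 kcal/mol in electronic energy between the minima at the two ends of the path at B3LYP-D3(BJ)/def2-SVP in the gas phase. B3LYP-D3(BJ)/def2-SVP puts this step's reaction energy too high: on the same geometries ωB97M-V/def2-TZVP gives -48.4 kcal/mol.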